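The reactant `CN(C)/[CH:6]=[CH:3]/[O:9][CH2:2]/[CH:7]=[CH:1]\C` is an allyl vinyl ether. A dimethylamino group sits on C6, the outer carbon of the vinyl part, and a methyl group sits on C1, the outer carbon of the allyl part. O9 links C3 to the methylene carbon C2.

Which bonds must change to reach `CN(C)[C@H:6]([C@H:1](C)[CH:7]=[CH2:2])[CH:3]=[O:9]`? C6-C1 forms and O9-C2 breaks. C3-O9 rises to a double bond, giving the aldehyde, and C2-C7 rises to a double bond, giving the terminal vinyl group. C6-C3 drops to a single bond, and C7-C1 drops to a single bond. At the transition state the reacting atoms form a ring of six atoms, in the chair shape.

How high would the barrier be, judged from the structures alone? The forecaster reasoned that the nitrogen lone pair on C6 should push charge toward the allyl fragment and so ease the climb relative to an unsubstituted allyl vinyl ether. It reasoned that the methyl group on the cis alkene would have to stand pseudoaxial in the chair, at some cost. The amino group was expected to cost next to nothing.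

What of the reaction energy? The forecaster argued that trading a carbon-carbon double bond for a carbonyl group should release energy. It thought that the lost link between nitrogen and alkene, the terminal alkene and the two adjacent stereocentres would trim that release.

A convention comes before any energy: unless something else is named, an energy here is an electronic energy at ωB97M-V/def2-TZVP on geometries from B3LYP-D3(BJ)/def2-SVP in the gas phase, and a barrier is counted from the reactant at its lowest located minimum. The saddle point then stands at a barrier in electronic energy above the reactant at its lowest located minimum at ωB97M-V/def2-TZVP//B3LYP-D3(BJ)/def2-SVP in the gas phase that comes to 30.6 kcal/mol. Set against this value, the blind forecast of 25.0 kcal/mol for the barrier in electronic energy above the reactant at its lowest located minimum at ωB97M-V/def2-TZVP//B3LYP-D3(BJ)/def2-SVP in the gas phase was 5.6 kcal/mol too low. The blind forecast of -16.0 kcal/mol for the reaction energy in electronic energy between the separate, relaxed molecules of the two sides at ωB97M-V/def2-TZVP//B3LYP-D3(BJ)/def2-SVP in the gas phase was 0.7 kcal/mol too low, which counts as a hit.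

What does the kind of energy do to this number? With the vibrations included, going from electronic energy to electronic energy with zero-point energy at B3LYP-D3(BJ)/def2-SVP in the gas phase lowers the barrier, counted from the reactant at its lowest located minimum, by 1.6 kcal/mol.

The enthalpy of activation is the gap between saddle point and reactant once zero-point and thermal energy have been added to the electronic energy on both sides. For this step, going from electronic energy to enthalpy at B3LYP-D3(BJ)/def2-SVP in the gas phase lowers the barrier, counted from the reactant at its lowest located minimum, by 1.9 kcal/mol.

Next is the free energy, where the calculation has a barrier in free energy (harmonic, 1 atm) above the reactant at its lowest located minimum at ωB97M-V/def2-TZVP//B3LYP-D3(BJ)/def2-SVP in the gas phase that comes to 30.3 kcal/mol. Changing the treatment of the low modes and the standard state leaves a barrier in free energy (low modes after Grimme, 1 M) above the reactant at its lowest located minimum at ωB97M-V/def2-TZVP//B3LYP-D3(BJ)/def2-SVP in the gas phase that comes to 29.7 kcal/mol.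

From where else can the count start? Taking the other starting point, the calculation yields a barrier in electronic energy above the minimum at the reactant end of the path at ωB97M-V/def2-TZVP//B3LYP-D3(BJ)/def2-SVP in the gas phase that comes to 30.1 kcal/mol.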